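`C/[CH:6]=[CH:2]\O.C=[C:5](C)[NH:7]N`

Four reacting atoms, C2, C6, C5 and N7, make up the ring at the saddle point of this step, and the reaction as drawn is `C/[CH:6]=[CH:2]\O.C=[C:5](C)[NH:7]N>>C=[C:5](C)[C@H:6](C)[C@H:2](O)[NH:7]N`. The bonds that change in this step: a carbon-carbon bond forms, a carbon-nitrogen bond forms, a carbon-nitrogen bond breaks and a carbon-carbon double bond becomes a single bond; the members of its class, steps that start from two molecules, drawn from a public data set and recomputed here, share this pattern. For the class it counts which bonds change and which of them share an atom, nothing else in the molecules; no member has more than 10 non-hydrogen atoms.

What are the two molecules? The first is an enol. Its double bond joins C6, which carries a methyl group and a hydrogen, to C2, which carries a hydroxyl group and a hydrogen. The second is a hydrazine with an alkenyl group on one nitrogen. C5 carries a methyl group and a methylene end by a double bond, and its third bond goes to N7. N7 carries a hydrogen and an amino group.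

Which bonds change between these atoms? N7-C5 breaks and N7-C2 forms. C5-C6 forms and C2-C6 drops to a single bond.

What is new in the product? C6 now bears C5 in addition to its methyl group, its hydrogen and C2. C2 bears N7 in addition to its hydroxyl group, its hydrogen and C6. N7 bears C2 in place of C5, and C5 bears C6 in place of N7. C6 and C2 are both drawn as stereocentres.

B3LYP-D3(BJ)/def2-SVP, gas phase, for energies, geometries and harmonic frequencies alike; in this class two molecules meet at the saddle point, and both barriers count from the separated molecules. The energy that vibrations keep at absolute zero, the zero-point energy, differs between starting point and saddle point: that difference is added to the electronic barrier. This step's barrier goes from 57.7 kcal/mol in electronic energy to 58.5 kcal/mol with zero-point energy: by +0.8 kcal/mol. Four in five of 210 counted steps of the class show a correction from +0.3 kcal/mol to +1.9 kcal/mol, median +1.1 kcal/mol; this step's correction lies inside that range. The rule to carry over: electronic barrier plus 1.1 kcal/mol gives the barrier with zero-point energy, within 0.8 kcal/mol for at least four in five counted steps. Here: 57.7 kcal/mol plus 1.1 kcal/mol makes 58.8 kcal/mol, against 58.5 kcal/mol computed: 0.3 kcal/mol apart, inside the margin.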